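`C[C:2]1(C)[O:7][CH:6]=[C:9]1c1cccc([N+](=O)[O-])c1`

How much does the barrier for opening this small oxygen ring depend on the level of theory?

Let us start with the drawing and leave the energies aside for a moment. C2 carries two methyl groups and is bonded to O7 and C9. C9 carries a phenyl ring with a nitro group in the meta position. C6, its neighbour, carries one hydrogen and is double-bonded to C9. O7 links C6 back to C2. The reactant therefore holds a four-membered ring. Here is the step: `C[C:2]1(C)[O:7][CH:6]=[C:9]1c1cccc([N+](=O)[O-])c1>>C[C:2](C)=[C:9](c1cccc([N+](=O)[O-])c1)[CH:6]=[O:7]`.

Reading from left to right, O7-C2 breaks. C9-C2 rises to a double bond, O7-C6 rises to a double bond, and C6-C9 drops to a single bond. The open product carries an aldehyde group on C9.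

The step drawn here, read from left to right, is a four-electron ring opening of a 2H-oxete.

How high is the saddle point between these two structures? How much of that figure depends on the level chosen? And what energy separates the product from the reactant?

The saddle point and the minima on both sides were optimised at B3LYP-D3(BJ)/def2-SVP, and each other level is a single point on those geometries. Unless something else is named, an energy here is an electronic energy at B3LYP-D3(BJ)/def2-SVP in the gas phase, and a barrier is counted from the reactant at its lowest located minimum.

Take the shifts first, beginning with a change of basis set alone. Going from B3LYP-D3(BJ)/def2-SVP to B3LYP-D3(BJ)/6-31G(d)//B3LYP-D3(BJ)/def2-SVP, in electronic energy in the gas phase, moves the barrier, counted from the reactant at its lowest located minimum, by 0.5 kcal/mol, which counts as about the same. Staying with changes of basis set, going from B3LYP-D3(BJ)/def2-SVP to B3LYP-D3(BJ)/def2-TZVP//B3LYP-D3(BJ)/def2-SVP, in electronic energy in the gas phase, lowers the barrier, counted from the reactant at its lowest located minimum, by 1.8 kcal/mol. The last level differs in functional and basis set alike, and going from B3LYP-D3(BJ)/def2-SVP to M06-2X/6-31G(d)//B3LYP-D3(BJ)/def2-SVP, in electronic energy in the gas phase, raises the barrier, counted from the reactant at its lowest located minimum, by 7.5 kcal/mol.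

Now for the height of the saddle point itself: the barrier in electronic energy above the reactant at its lowest located minimum in the gas phase, always with the saddle point and the minima on both sides as optimised at B3LYP-D3(BJ)/def2-SVP, comes to 24.0 kcal/mol at B3LYP-D3(BJ)/def2-SVP, 23.5 kcal/mol at B3LYP-D3(BJ)/6-31G(d), 22.2 kcal/mol at B3LYP-D3(BJ)/def2-TZVP and 31.5 kcal/mol at M06-2X/6-31G(d).

The last question concerns the product. The calculation places the ring opening at a reaction energy of -18.2 kcal/mol at B3LYP-D3(BJ)/def2-SVP in the gas phase, in electronic energy, between the reactant and the product, each at its lowest located minimum. The first two single points give a reaction energy of -18.6 kcal/mol at B3LYP-D3(BJ)/6-31G(d)//B3LYP-D3(BJ)/def2-SVP in the gas phase, in electronic energy, between the reactant and the product, each at its lowest located minimum and a reaction energy of -19.3 kcal/mol at B3LYP-D3(BJ)/def2-TZVP//B3LYP-D3(BJ)/def2-SVP in the gas phase, in electronic energy, between the reactant and the product, each at its lowest located minimum. Last comes a reaction energy of -15.6 kcal/mol at M06-2X/6-31G(d)//B3LYP-D3(BJ)/def2-SVP in the gas phase, in electronic energy, between the reactant and the product, each at its lowest located minimum.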